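Begin at the reactant end of the path and take the two molecules as they are drawn. Here is the whole step, with labels on the reacting atoms: `c1ccc([C:1]#[N+:8][S-:5])cc1.c1cc([C:6]#[CH:2])co1>>c1ccc(-[c:1]2[n:8][s:5][cH:2][c:6]2-c2ccoc2)cc1`. The step drawn here, read from left to right, is a 1,3-dipolar cycloaddition of a nitrile sulfide to an alkyne.

Take the left-hand molecule, `c1ccc([C:1]#[N+:8][S-:5])cc1`. You see a benzene ring joined to C1; C1 is triply bonded to N8, and N8 is bonded to S5. N8 carries a formal plus charge and S5 a formal minus charge. Now the other molecule, `c1cc([C:6]#[CH:2])co1`. It has a five-membered ring with one oxygen in it, and that ring carries C6. C6 is triply bonded to C2, and C2 carries a hydrogen.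

Next, cross the arrow to `c1ccc(-[c:1]2[n:8][s:5][cH:2][c:6]2-c2ccoc2)cc1`. It holds a new five-membered ring with one nitrogen and one sulfur in it. Go round that ring and you meet C1, N8, S5, C2 and C6. C1 keeps the benzene ring and C6 keeps the oxygen-containing ring, so those two groups stand on neighbouring ring atoms.

What must happen, then? Two bonds form in this step, C1-C6 and S5-C2. Neither pair of atoms is bonded on the left of the arrow. C1-N8 and C6-C2, triple as drawn on the left, both stand inside the ring on the right. You now have the atoms to watch, and the open matters are where the transition state lies, how high it stands and how far the forming bonds have come there.

To follow them you need two conventions. By bond order is meant the Wiberg bond order in the IAO basis. Unless something else is named, an energy here is an electronic energy at B3LYP-D3(BJ)/def2-SVP in the gas phase and a barrier is counted from the complex of the two partners.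

Look at C1 and C6, and at S5 and C2, as the calculation has them: at 1% of the stretch of the path in which the bonds change, the electronic energy at B3LYP-D3(BJ)/def2-SVP in the gas phase is 9.8 kcal/mol above the complex of the two partners, with C1-C6 at 2.76 Å (bond order 0.04), S5-C2 at 2.78 Å (0.09).

Stay with the same atoms as you move along the path. Where does the transition state lie? The transition state is reached at 29% of the stretch of the path in which the bonds change. Look at C1-C6 and S5-C2 there, as computed: at 29% of the stretch of the path in which the bonds change, the electronic energy at B3LYP-D3(BJ)/def2-SVP in the gas phase is 16.0 kcal/mol above the complex of the two partners, with C1-C6 at 2.39 Å (bond order 0.21), S5-C2 at 2.52 Å (0.32).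

How high does that put the transition state? The climb comes out as a 16.0 kcal/mol barrier in electronic energy above the complex of the two partners at B3LYP-D3(BJ)/def2-SVP in the gas phase, and beside it stands an 18.0 kcal/mol barrier in electronic energy above the complex of the two partners at ωB97M-V/def2-TZVP//B3LYP-D3(BJ)/def2-SVP in the gas phase.

How early or late is the transition state, then? Early or late is judged here by the bond orders: on average the two forming bonds have come 22% of their way at the transition state (early under 40%, late over 60%), which makes it early; the place on the way, in per cent of the stretch, is a second measure. The path runs in one stage.

Note that the point at 29% of the stretch of the path in which the bonds change is not the path's end: its energy stands 84.5 kcal/mol above the minimum at the product end of the path. The calculation gives a reaction energy of -68.5 kcal/mol in electronic energy between the minima at the two ends of the path at B3LYP-D3(BJ)/def2-SVP in the gas phase. On the same geometries the more reliable ωB97M-V/def2-TZVP gives this step a reaction energy of -77.8 kcal/mol.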